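In `COC(=O)C[C:5]1=[C:4](C#N)[C:7](=[O:6])[C:3](=[O:1])[O:9]1` a cyano group sits on C4, and a methylene group carrying the ester group sits on C5. C7 carries the carbonyl oxygen O6, and C3 carries the carbonyl oxygen O1 and stands between C7 and the ring oxygen O9. The ring is five-membered, and C4 and C5 share its carbon-carbon double bond. The step as drawn is `COC(=O)C[C:5]1=[C:4](C#N)[C:7](=[O:6])[C:3](=[O:1])[O:9]1>>COC(=O)C[C:5]([C:4](C#N)=[C:7]=[O:6])=[O:9].[C-:3]#[O+:1]`. As drawn, from left to right, this step is a loss of carbon monoxide from a furan-2,3-dione to an alpha-oxoketene. Two bonds break, O9-C3 and C3-C7, so C3 departs with O1 as carbon monoxide. In the drawing O9-C5 rises to a double bond, C4-C5 drops to a single bond, C7-C4 rises to a double bond and C3-O1 rises to a triple bond.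

The two breaking bonds invite a comparison. The forecaster reasoned that C3-C7 would stretch first because it joined two carbonyl carbons and because the electron pair could settle toward C7, next to C4 and the cyano group. The forecaster assumed that O9-C3 would give way only once C3 had detached from C7. It pictured a flat region in the descent behind a single transition state, and it concluded that the path would run in two stages. It judged that the transition state would be central on the way from the ring to the fragments. It reasoned that the barrier should reflect the stable small molecule leaving and the cyano-stabilized fragment left behind.

The calculation now takes over, with two conventions. Charges are IAO charges and bond orders are Wiberg bond orders in the IAO basis. Energies are given in electronic energy at B3LYP-D3(BJ)/def2-SVP in the gas phase and a barrier is counted from the minimum at the reactant end of the path, unless something else is named.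

Where on the way does the transition state lie? 53% of the stretch of the path in which the bonds change lies before the transition state. For the ring bonds O9-C3 and C3-C7, once 53% of the stretch of the path in which the bonds change lies behind, the electronic energy at B3LYP-D3(BJ)/def2-SVP in the gas phase has come to 26.2 kcal/mol above the minimum at the reactant end of the path; O9-C3 measures 2.18 Å (bond order 0.18), C3-C7 measures 2.13 Å (0.32). The blind forecast that the transition state would be central does not hold: judged by how far the bond changes have come at the transition state, 73% on average (under 40% early, over 60% late), the transition state is late; the per cent of the stretch says where it lies on the way, which is another measure.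

Do O9-C3 and C3-C7 change together or one after the other? O9-C3 has made half of its change by 23% of the stretch of the path in which the bonds change, and C3-C7 has made half of its change by 44% of that stretch. At the transition state, O9-C3 is further along than C3-C7. The blind forecast that C3-C7 would change before O9-C3 along the path does not hold: along the path C3-C7 lags behind O9-C3. As for the shape of the path, the forecast that the path would run in two stages does not hold: the path has a single stage.

How high is the climb to the transition state? The calculation arrives at a 24.3 kcal/mol barrier at ωB97M-V/def2-TZVP//B3LYP-D3(BJ)/def2-SVP in the gas phase, in electronic energy, above the minimum at the reactant end of the path. The path itself carries a 26.2 kcal/mol barrier at B3LYP-D3(BJ)/def2-SVP in the gas phase, in electronic energy, above the minimum at the reactant end of the path. The blind forecast of 30.0 kcal/mol for the barrier in electronic energy above the minimum at the reactant end of the path at B3LYP-D3(BJ)/def2-SVP in the gas phase turned out 3.8 kcal/mol too high.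

Then, for O9-C3 and C3-C7, once 99% of the stretch of the path in which the bonds change lies behind, the electronic energy at B3LYP-D3(BJ)/def2-SVP in the gas phase has come to 23.0 kcal/mol above the minimum at the reactant end of the path; O9-C3 measures 2.54 Å (bond order 0.06), C3-C7 measures 2.75 Å (0.04). The point at 99% of that stretch is not the path's end: its energy stands 5.8 kcal/mol above the minimum at the product end of the path. The step has a reaction energy of 17.2 kcal/mol at B3LYP-D3(BJ)/def2-SVP in the gas phase, in electronic energy, between the minima at the two ends of the path. With the geometries unchanged, a better level, ωB97M-V/def2-TZVP, gives this step a reaction energy of +10.0 kcal/mol.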